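`CC[N:5]=[N+:7]=[N-:6].COC(=O)CC[C:1]#[CH:9]>>CC[n:5]1[n:7][n:6][cH:9][c:1]1CCC(=O)OC`

`CC[N:5]=[N+:7]=[N-:6].c1cncc(C[C:1]#[CH:9])c1>>CC[n:5]1[n:7][n:6][cH:9][c:1]1Cc1cccnc1`

As drawn, from left to right, either reaction is a 1,3-dipolar cycloaddition of an azide to an alkyne.

The one change between the two structures is the group on the methylene carbon beside C1 of the alkyne: a (methoxycarbonyl)methyl group in the (methoxycarbonyl)methyl member, a pyridine ring in the 3-pyridyl member. The first is a methylene carbon bearing a carbonyl carbon with a methoxy group on it. The second is a six-membered ring with one nitrogen, attached through a ring carbon that is not next to that nitrogen. The rest of the drawing is the same in both. Ethyl azide has its ethyl group on N5, with N7 in the middle and N6 at the end of the chain. The alkyne has C1 triple-bonded to C9, and C9 carries a hydrogen. Two bonds form, N5-C1 and N6-C9. The changed group stands on neither C1 nor C9: it is bonded to the methylene carbon, and that carbon is bonded to C1, which leaves one carbon between the group and the reacting atoms. Each product is a five-membered triazole. Its ring runs N5, N7, N6, C9, C1 and back to N5, with the ethyl group on N5, the side chain on the neighbouring C1 and the hydrogen on C9.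

The barriers are told in electronic energy, all of them at B3LYP-D3(BJ)/def2-SVP; the two barriers have one kind of zero: the separated molecules; both media are asked on one set of geometries, optimised in the gas phase; gaps of 1.0 kcal/mol or less are left uncalled.

The (methoxycarbonyl)methyl member comes to a barrier of 12.6 kcal/mol in the gas phase, the 3-pyridyl member to one of 10.2 kcal/mol; between the two lies a gap of 2.4 kcal/mol, the 3-pyridyl member being the lower.

The barriers in a conductor-like polarizable continuum model of toluene are 14.2 kcal/mol for the (methoxycarbonyl)methyl member and 11.8 kcal/mol for the 3-pyridyl member, a gap of 2.4 kcal/mol with the 3-pyridyl member as the lower.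

The (methoxycarbonyl)methyl member's barrier moves by +1.6 kcal/mol from the gas phase to the conductor-like model of toluene, the 3-pyridyl member's by +1.6 kcal/mol; the gap, the 3-pyridyl member's barrier less the (methoxycarbonyl)methyl member's, stays at -2.4 kcal/mol: no move, to the tenth.

With 420 pairs of 327 reactions of this class counted, by size, the median move is 1.2 kcal/mol for a barrier and 0.2 kcal/mol for a gap, and eight gaps of ten move by 0.5 kcal/mol or less; of the 226 pairs whose gap is called in the gas phase, the order is kept in the conductor-like model of toluene by 201, turned round by none and too close to call for 25; this pair is among those counted.

For a further pair of this class, carry the gap over from the gas phase to the conductor-like model of toluene unchanged and allow 0.5 kcal/mol, which covers eight cases of ten; a single barrier is another matter: its median move, 1.2 kcal/mol, is at least twice the gap's, 0.2 kcal/mol; the 0.5 kcal/mol comes from the spread of the gaps' moves and holds nothing of the error of the continuum model.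

With 0.0 kcal/mol, the move of this pair's gap lies within the 0.5 kcal/mol that eight of ten keep; the 3-pyridyl member has the lower barrier in the gas phase and in the conductor-like model of toluene alike: the order holds.

How often such an estimate holds was counted on some computed cases of the class; for further cases it may hold less often.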